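The reactant `N1[C@H:5]2[C@@H:9]1[C@H:7]1N[C@@H:1]21` is built around a four-membered carbon ring made of C5, C9, C7 and C1. Two nitrogen atoms, each carrying a hydrogen, sit on this ring: one bridges C5 and C9, the other bridges C7 and C1, so each of these two ring edges also belongs to a three-membered ring. The product `N1[CH:5]=[CH:1]N[CH:7]=[CH:9]1` is a single six-membered ring in which both nitrogen atoms remain attached to the same carbons. To get from one drawing to the other, C5-C9 breaks and C7-C1 breaks. The two remaining edges of the carbon ring are kept: C5-C1 rises to a double bond, and C9-C7 rises to a double bond. The four reacting atoms thus form a ring of four in the transition state, and each nitrogen ends up flanked by two alkene carbons.

A forecaster who saw only these drawings reasoned as follows. The forecaster noted that each breaking bond is shared by a small carbon ring and a still smaller nitrogen ring, and it reasoned that cutting both would release a great deal of energy. The step should therefore run strongly toward the product, and the transition state was expected to come early. The forecaster argued that splitting a four-membered ring into two alkenes is electronically disfavoured when both bonds break in perfect synchrony. It thought that C5-C9 would stretch before C7-C1, with the neighbouring nitrogen lone pair expected to support the carbons as they part. The path should then pass through one saddle point but in two recognisable stages. The forecaster concluded that the barrier should be moderate.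

Two conventions are needed to follow the calculated path. On energies, what follows is electronic energy at B3LYP-D3(BJ)/def2-SVP in the gas phase wherever nothing else is named, with each barrier counted from the minimum at the reactant end of the path. On the electronic descriptors, by bond order is meant the Wiberg bond order in the IAO basis, by charge the IAO charge.

The place to look on the way up from the reactant end is the pair of breaking edges, read side by side: at 22% of the stretch of the path in which the bonds change the electronic energy at B3LYP-D3(BJ)/def2-SVP in the gas phase is 27.2 kcal/mol above the minimum at the reactant end of the path, with C5-C9 at 1.60 Å (bond order 0.84), C7-C1 at 1.60 Å (0.84). What to watch next is where the top of the profile lies and how the two edges stand relative to each other there. The calculation places the saddle point as follows: the transition state lies at 78% of the stretch of the path in which the bonds change. On the position of the saddle point: the blind forecast that the transition state would be early does not hold: judged by how far the bond changes have come, the transition state is late. For the comparison of the two edges at that geometry, at the transition state, C7-C1 and C5-C9 are about equally far along.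

The height of the profile is the next question. The calculation gives a barrier of 48.6 kcal/mol in electronic energy above the minimum at the reactant end of the path at B3LYP-D3(BJ)/def2-SVP in the gas phase. A single-point evaluation on the same geometries gives a barrier of 50.0 kcal/mol in electronic energy above the minimum at the reactant end of the path at ωB97M-V/def2-TZVP//B3LYP-D3(BJ)/def2-SVP in the gas phase. On the height: the blind forecast of 24.0 kcal/mol for the barrier in electronic energy above the minimum at the reactant end of the path at B3LYP-D3(BJ)/def2-SVP in the gas phase came out 24.6 kcal/mol too low.

Beyond the saddle point the same two distances remain the thing to inspect, now toward the product end of the stretch: at 94% of the stretch of the path in which the bonds change the electronic energy at B3LYP-D3(BJ)/def2-SVP in the gas phase is 44.1 kcal/mol above the minimum at the reactant end of the path, with C5-C9 at 1.98 Å (bond order 0.09), C7-C1 at 1.98 Å (0.09).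

Two questions about the course of the path remain. On the sequence of the two cleavages: the blind forecast that C5-C9 would change before C7-C1 along the path does not hold: along the path C7-C1 and C5-C9 change together. On the number of stages: the forecast that the path would run in two stages does not hold: along the path the bonds change in one stage.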